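`CC(=O)[C@H:7]1[C:3](=O)[O:2][C:5]1=C(C)C`

An acetyl group and one hydrogen sit on C7, and C5 carries an exocyclic double bond to a carbon with two methyl groups, in the labelled reaction `CC(=O)[C@H:7]1[C:3](=O)[O:2][C:5]1=C(C)C>>CC(=O)[CH:7]=[C:3]=O.CC(C)=[C:5]=[O:2]`. The step drawn here, read from left to right, is a [2+2] cycloreversion of a 4-alkylidene beta-lactone to two ketenes. The reactant, `CC(=O)[C@H:7]1[C:3](=O)[O:2][C:5]1=C(C)C`, is a single molecule built on a four-membered ring whose members, taken in turn, are C7, C3, O2 and C5. C3 is a carbonyl carbon: it carries an oxygen outside the ring by a double bond and has single bonds to C7 and to the ring oxygen O2, which gives the ring its cyclic ester linkage. O2 has its second single bond to C5, an alkene carbon, so the ring oxygen stands between the carbonyl carbon and the carbon of the exocyclic double bond. C7 is the one stereocentre of the molecule, with single bonds to C3, to C5, to the acetyl carbon and to its hydrogen. The acetyl carbonyl lies outside the ring, and none of its bonds changes in this step; the same is true of the two methyl groups. Two ring bonds break, and they lie opposite each other in the ring. C7-C5 breaks, which parts the acetyl-bearing carbon from the alkene carbon, and C3-O2 breaks, which parts the ester linkage. The two remaining ring bonds are the ones that change in order: C7-C3 rises to a double bond, and O2-C5 rises to a double bond. The new molecules are `CC(=O)[CH:7]=[C:3]=O`, in which C3 stands doubly bonded to C7 and to its carbonyl oxygen, with the hydrogen and the acetyl group on C7, and `CC(C)=[C:5]=[O:2]`, in which C5 stands doubly bonded to O2 and to the carbon with the two methyl groups. Counted from the reactant at its lowest located minimum; in this class one molecule passes through the saddle point; all at B3LYP-D3(BJ)/def2-SVP in the gas phase, the geometries and harmonic frequencies too. Zero-point energy is what a molecule's vibrations keep at absolute zero; a barrier takes in its change from starting point to saddle point. In electronic energy 49.0 kcal/mol, with zero-point energy 45.8 kcal/mol: this reaction's correction comes to -3.2 kcal/mol. Four in five of 55 counted reactions of the class show a correction from -3.1 kcal/mol to -2.6 kcal/mol, median -2.8 kcal/mol. What to try on a further reaction of the class: take off 2.8 kcal/mol, allow a margin of 0.3 kcal/mol; at least four cases in five stayed inside that. 49.0 kcal/mol less 2.8 kcal/mol leaves 46.2 kcal/mol; computed: 45.8 kcal/mol; the gap, 0.4 kcal/mol, lies outside the margin.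

How often such an estimate holds was counted on some computed cases of the class; for further cases it may hold less often.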